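`Br[C:6]([CH:5]=[C:10]=[O:1])=[O:9].[CH:7]#[CH:2]`

A bromine atom sits on C6, which is also the carbonyl carbon bearing O9, and C6 is bonded to C5, which carries one hydrogen and no other group. C5 is in turn bonded to C10, the central carbon of a ketene unit, whose oxygen is O1. On the other partner, C7 and C2 each carry one hydrogen and no other group, and a triple bond joins them. The reaction as drawn is `Br[C:6]([CH:5]=[C:10]=[O:1])=[O:9].[CH:7]#[CH:2]>>Br[c:6]1[cH:5][c:10](=[O:1])[cH:2][cH:7][o:9]1`. The step drawn here, read from left to right, is a [4+2] cycloaddition of an alpha-oxoketene with an alkyne to a 4H-pyran-4-one.

Setting the two sides against each other gives the change at each atom. The oxoketene `[O:1]=[C:10]=[CH:5][C:6](=[O:9])Br` offers a chain of four atoms, O9, C6, C5 and C10, and the alkyne `[CH:7]#[CH:2]` offers two, C7 and C2. At one end of the chain, O9 becomes joined to C7, so the new bond O9-C7 forms. At the other end, C10 becomes joined to C2, so the new bond C10-C2 forms. These two new bonds close a ring of six atoms: C6, C5, C10, C2, C7 and O9. No bond breaks in this step; the remaining drawn changes are changes of order inside the chain and the alkyne. C6-C5 rises to a double bond. O9-C6 drops to a single bond, and O9 becomes the ring oxygen, bonded to C6 and C7. C5-C10 drops to a single bond. C7-C2 drops to a double bond.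

In the product `[O:1]=[c:10]1[cH:2][cH:7][o:9][c:6](Br)[cH:5]1`, the bromine remains on C6, which now stands between the ring oxygen O9 and C5. O1 remains on C10 as a carbonyl oxygen outside the ring, and C10 lies opposite O9 across the ring. C5, C2 and C7 each keep their one hydrogen. Of the two chain atoms that take up new bonds, C10 bears O1 and is bonded to C5, while O9 is bonded to C6, the carbon that holds the bromine.

Counted from the complex of the two partners, the energies are electronic, at B3LYP-D3(BJ)/def2-SVP in the gas phase; how far a bond has come is measured by the share made of its change in Wiberg bond order from end to end of the path. The barrier comes to 19.8 kcal/mol, the reaction energy to -48.4 kcal/mol. At the saddle point O9-C7 measures 2.21 Å (bond order 0.17) and C10-C2 measures 2.02 Å (bond order 0.38). There the two forming bonds have come 26% of their way on the mean; in its class, 244 steps computed alike, the median is 24% and eight of ten lie between 15% and 27%: this step lies at the upper edge of that span, within a point of its end. Of these steps the half with a reaction energy of -58.4 kcal/mol or under has its saddle points at a median of 23%, the other half at 25%: in this class the bonds have come less far at the saddle points of the more downhill steps; this step is of the less downhill half. Three classes computed alike, in the order of their median reaction energies, each with that median and with the median of how far the bonds have come at its saddle points: this step's own class, 244 steps: -58.4 kcal/mol, 24%; 56 steps of the kind a 1,3-dipolar cycloaddition of a nitrile sulfide to a carbonyl group: -23.5 kcal/mol, 32%; 344 steps of the kind a [1,7]-sigmatropic hydrogen shift: -0.8 kcal/mol, 50%. Over the steps of this step's class the bond in O9-C7's place is the further along at the saddle point in 0 of every 100, the one in C10-C2's place in 67; in 33 the two are level or no call can be made; in this step C10-C2 is the further along. In this step's class the bonds have come within 9 points of the class's median in eight of ten or more of the steps: so much to allow for on a next step of the class; less far the more downhill that next step is. At the more reliable ωB97M-V/def2-TZVP the median reaction energy for the 1,3-dipolar cycloaddition of a nitrile sulfide to a carbonyl group would be about -36 kcal/mol in place of -23.5 kcal/mol.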